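A forecaster who sees only the structures would start from the bridge of the bicyclic reactant and ask what can leave it. The step as drawn is `O=[C:9]1[O:1][C@H:5]2[CH:6]=[CH:4][C@:11]1(F)[C:10](c1ccco1)=[CH:7]2>>O=[C:9]=[O:1].F[c:11]1[cH:4][cH:6][cH:5][cH:7][c:10]1-c1ccco1`. The step drawn here, read from left to right, is a retro-Diels-Alder loss of carbon dioxide from the bicyclic adduct of a 2-pyrone and an alkyne.

The bridge runs from the bridgehead C5 through O1 to the carbonyl carbon C9 and on to the second bridgehead, C11. C11 carries the fluorine and is joined to C10, which carries the furan ring. Within the carbocyclic frame, C4 is double-bonded to C6 and C10 is double-bonded to C7. The right side of the reaction shows carbon dioxide and a benzene ring that bears fluorine on C11 and the furan ring on the neighbouring C10. Two bonds break, C11-C9 and C5-O1, and the carbons C11, C4, C6, C5, C7 and C10 remain joined in one ring.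

The forecaster reasoned that a benzene ring and a very stable, linear small molecule would both be gained in this step. It concluded that the step would be strongly downhill and that the saddle should come early. Both breaking bonds were thought to be only moderately stretched at that point, short of their product separation. The forecaster judged C5-O1 to be the weaker of the two bonds, so that bond should run slightly ahead. The forecaster argued that the fluorine on the quaternary carbon C11 would slightly retard cleavage of C11-C9. C5-O1 was expected to be somewhat longer than C11-C9 at the saddle. The forecaster judged that this extrusion would be accessible under moderate heating and would stay out of reach at room temperature. It assumed that the fluorine and the stabilisation from the new ring would roughly cancel in the barrier.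

The calculation locates a saddle point with a single imaginary frequency of 547i cm-1. C11-C9 makes up 41% of the stretching of the two breaking bonds in the imaginary mode, and C5-O1 makes up 59% of the stretching of the two breaking bonds in the imaginary mode.

The carbon-carbon bond of the bridge starts from C11-C9 measuring 1.56 Å at the reactant end of the path. The optimised structure of the saddle point has C11-C9 measuring 1.74 Å at the transition state. The forecast of 2.05 Å for C11-C9 was 0.31 Å too long.

The carbon-oxygen bond of the bridge starts from C5-O1 measuring 1.47 Å at the reactant end of the path. The same optimised structure has C5-O1 measuring 1.92 Å at the transition state. The forecast of 2.15 Å for C5-O1 was 0.23 Å too long.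

Bond orders describe the same structure from another side. Charges are IAO charges and bond orders are Wiberg bond orders in the IAO basis, at B3LYP-D3(BJ)/def2-SVP. The two breaking bonds carry a bond order of 0.65 for C11-C9 at the transition state and a bond order of 0.45 for C5-O1. Around the carbocyclic ring, three bonds drawn single in the reactant show a bond order of 1.07 for C11-C4, a bond order of 1.04 for C11-C10 and a bond order of 1.14 for C6-C5. The fourth such bond has a bond order of 1.20 for C5-C7. The two bonds drawn double in the reactant have a bond order of 1.75 for C4-C6 and a bond order of 1.57 for C10-C7. The departing fragment contains a bond order of 1.38 for O1-C9.

How far have the two breaking bonds come? C11-C9 has made 25% of its change in bond order, and C5-O1 has made 49% of its change in bond order. On average the two breaking bonds stand at 37% of their change in bond order. The blind forecast that the transition state would be early holds: the transition state is early. On the sequence of the two bonds, at the transition state, C5-O1 is further along than C11-C9. Along the path the bonds change in one stage.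

The atoms of the bridge carry O1 with a charge of -0.33 e at the reactant end of the path and C9 with a charge of 0.50 e. At the saddle point the same two atoms have O1 with a charge of -0.40 e at the transition state and C9 with a charge of 0.51 e. The two bridgeheads carry C5 with a charge of 0.07 e at the reactant end of the path and C11 with a charge of 0.25 e. At the saddle point they have C5 with a charge of 0.05 e at the transition state and C11 with a charge of 0.24 e.

That leaves the energies. Barriers are counted from the reactant at its lowest located minimum; unless something else is named they are given in electronic energy, in the gas phase, at ωB97X-D/def2-TZVP//B3LYP-D3(BJ)/def2-SVP. Between the two sides of the reaction stands a -52.6 kcal/mol reaction energy in electronic energy between the separate, relaxed molecules of the two sides at ωB97X-D/def2-TZVP//B3LYP-D3(BJ)/def2-SVP in the gas phase. For the climb to the transition state the calculation gives a barrier of 16.1 kcal/mol in electronic energy above the reactant at its lowest located minimum at ωB97X-D/def2-TZVP//B3LYP-D3(BJ)/def2-SVP in the gas phase. The blind forecast of 28.0 kcal/mol for the barrier in electronic energy above the reactant at its lowest located minimum at ωB97X-D/def2-TZVP//B3LYP-D3(BJ)/def2-SVP in the gas phase was 11.9 kcal/mol too high.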